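Before any energy, what do the drawn structures say about the reacting atoms? In the diazo ester `COC(=O)[CH:2]=[N+:1]=[N-:6]`, the carbon C2 carries one hydrogen and the ester group, N1 is the central nitrogen and N6 the terminal one. In the alkyne `[CH:4]#[C:8]C(F)F`, C4 is the end that bears a hydrogen, and C8 carries the difluoromethyl group. With labels on the reacting atoms, the whole change is `COC(=O)[CH:2]=[N+:1]=[N-:6].FC(F)[C:8]#[CH:4]>>COC(=O)[C@@H:2]1[N:1]=[N:6][C:8](C(F)F)=[CH:4]1`.

What has to happen to the bonds? Two bonds form, C2-C4 and N6-C8, and they close a ring of five atoms: C2, N1, N6, C8 and C4. C2-N1 drops to a single bond. C4-C8 is drawn triple in the alkyne and double in the ring.

What differs from member to member? Only the group on C8, so the carbon that takes the new bond to N6 is the carbon that bears the variation. The ester on C2 and the hydrogen on C4 are the same throughout. In the 1,3-dioxolan-2-yl member, with the alkyne `[CH:4]#[C:8]C1OCCO1`, C8 is joined to a carbon with one hydrogen and two oxygens, and those oxygens are tied into a ring of five atoms. In the dimethoxymethyl member, with the alkyne `[CH:4]#[C:8]C(OC)OC`, the same kind of carbon carries two open methoxy groups. The difluoromethyl group also has one hydrogen on that carbon, with two fluorines in place of the oxygens. In the oxazol-2-yl member, with the alkyne `[CH:4]#[C:8]c1ncco1`, C8 is joined to a ring carbon that stands between the ring nitrogen and the ring oxygen.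

What should such groups do to the barrier? The forecaster reasoned that the ester makes the diazo partner poor in electrons, and it reasoned that the alkyne would gain most from a group that pulls electron density out of the triple bond and spreads the charge building at C8. The forecaster expected that the oxazol-2-yl group would do both and would give the lowest barrier. The difluoromethyl group was expected to come next, with a strong inductive pull but no conjugation. The forecaster judged the two groups with oxygens to be alike electronically. It thought that the 1,3-dioxolan-2-yl group would stay compact near C8, while the swinging methoxy arms of the dimethoxymethyl group would hinder the approach of the diazo partner and would cost rotational freedom. The forecaster expected that the 1,3-dioxolan-2-yl member would sit slightly below the dimethoxymethyl member and that both would sit above the other two.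

That sequence can be tested only against computed barriers. What follows is electronic energy at ωB97M-V/def2-TZVP on geometries from B3LYP-D3(BJ)/def2-SVP in the gas phase, with each barrier counted from the complex of the two partners, wherever nothing else is named. The blind forecast that the barriers would rise in the order the oxazol-2-yl member, the difluoromethyl member, the 1,3-dioxolan-2-yl member and the dimethoxymethyl member does not hold: in rising order of the barrier in electronic energy above the complex of the two partners at ωB97M-V/def2-TZVP//B3LYP-D3(BJ)/def2-SVP in the gas phase: the difluoromethyl member, 20.9 kcal/mol; the 1,3-dioxolan-2-yl member, 22.6 kcal/mol, and the oxazol-2-yl member, 23.4 kcal/mol, and the dimethoxymethyl member, 23.5 kcal/mol, about the same.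

How wide is the whole spread? The barriers cover a range of 2.6 kcal/mol between the lowest and the highest value of the barrier in electronic energy above the complex of the two partners at ωB97M-V/def2-TZVP//B3LYP-D3(BJ)/def2-SVP in the gas phase in the series. The functional behind the geometries faces the same question, and it returns a range of 2.1 kcal/mol between the lowest and the highest value of the barrier in electronic energy above the complex of the two partners at B3LYP-D3(BJ)/def2-SVP in the gas phase in the series. One of its values is a barrier for the difluoromethyl member of 19.9 kcal/mol in electronic energy above the complex of the two partners at B3LYP-D3(BJ)/def2-SVP in the gas phase. Another is a barrier for the oxazol-2-yl member of 22.0 kcal/mol in electronic energy above the complex of the two partners at B3LYP-D3(BJ)/def2-SVP in the gas phase.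

Does the reaction energy go along with the barrier here? In rising order of the reaction energy in electronic energy between the minima at the two ends of the path at ωB97M-V/def2-TZVP//B3LYP-D3(BJ)/def2-SVP in the gas phase: the difluoromethyl member, -46.0 kcal/mol, and the 1,3-dioxolan-2-yl member, -45.5 kcal/mol, about the same; the oxazol-2-yl member, -44.2 kcal/mol; the dimethoxymethyl member, -42.5 kcal/mol.

And the transition state itself: how close have the reacting atoms come? In rising order of the length of C2-C4 at the transition state: the oxazol-2-yl member, 2.15 Å; the difluoromethyl member, 2.19 Å, and the dimethoxymethyl member, 2.20 Å, and the 1,3-dioxolan-2-yl member, 2.21 Å, about the same. The second new bond comes next, with N6-C8 measuring 2.30 Å at the transition state of the difluoromethyl member and N6-C8 measuring 2.27 Å at the transition state of the 1,3-dioxolan-2-yl member. The remaining two members have N6-C8 measuring 2.26 Å at the transition state of the dimethoxymethyl member and N6-C8 measuring 2.37 Å at the transition state of the oxazol-2-yl member.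

A distance leaves open how much bonding exists at that distance, and a second measure is needed. Bond orders are Wiberg bond orders in the IAO basis, at B3LYP-D3(BJ)/def2-SVP. C2-C4 has covered 32% of the way to its product bond order at the transition state of the difluoromethyl member, and N6-C8 has covered 23% of the way to its product bond order. Next, C2-C4 has covered 31% of the way to its product bond order at the transition state of the 1,3-dioxolan-2-yl member, and N6-C8 has covered 25% of the way to its product bond order. C2-C4 has covered 32% of the way to its product bond order at the transition state of the dimethoxymethyl member; in the same structure, N6-C8 has covered 25% of the way to its product bond order. Then, C2-C4 has covered 34% of the way to its product bond order at the transition state of the oxazol-2-yl member, and N6-C8 has covered 22% of the way to its product bond order.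

Where, then, does the saddle point stand on the path? The transition state is early in all four members.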